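How high is the barrier for this step, and what does its transition state look like?

Good question, and the fair way to answer it is to begin where the forecaster began, with what it could see and what it could not. It had the structures, the list of bonds that change, the level and the medium. It had no number from the calculation. Here is the drawing: `C[CH3:7].O=[C:8]=[N:2]O>>C[CH2:7][C:8](=O)[NH:2]O`. Let me name the two molecules: partner A is `C[CH3:7]`, which bears H7 and C7, and partner B is `O=[C:8]=[N:2]O`, which bears N2 and C8.

Now read the structures with me. On partner A, C7 is a saturated carbon joined to a methyl group, and it carries H7. On partner B, C8 sits between an oxygen and N2, and N2 carries a hydroxyl group. Compare the two sides of the arrow. In the product, C7 is bonded to C8, the former H7 sits on N2, and N2 keeps its hydroxyl group. Two bonds form, C7-C8 and H7-N2. One bond breaks, C7-H7. N2-C8 drops to a single bond. The four atoms C7, H7, N2 and C8 form the ring of the transition state.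

That much anyone can take from the structures. Here is how the forecaster went on from them. The forecaster reasoned that nothing in this step was activated beforehand. The forecaster thought the C7-H7 bond strong and unpolarized. It judged the hydroxyl group on N2 to be roughly a wash: C8 should become more electrophilic and N2 should become a poorer base. The forecaster argued that a four-membered cyclic transition state would suffer from poor orbital overlap. The forecaster concluded that the barrier would lie beyond what a thermal process would tolerate. It expected the overall reaction to release energy. The forecaster reasoned that the transition state need not look like the product. It thought that the difficulty of breaking the alkane bond would pull the transition state toward the middle. The forecaster concluded that the transition state would be central. The forecaster pictured C7-H7 as clearly stretched at that point and the forming H7-N2 bond as somewhat shorter than it.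

Now we can turn to the calculation, and we take your question in its own order. Barriers are counted from the separated molecules; unless something else is named they are given in electronic energy, in the gas phase, at ωB97M-V/def2-TZVP//B3LYP-D3(BJ)/def2-SVP. How is the energy shared between the two partners? The 31.8 kcal/mol of electronic energy to distort partner A, the 30.8 kcal/mol of electronic energy to distort partner B and the electronic interaction energy of -10.5 kcal/mol between them add up to the barrier of 52.1 kcal/mol in electronic energy above the separated molecules at B3LYP-D3(BJ)/def2-SVP in the gas phase. For the height you asked about, the calculation arrives at a barrier of 53.9 kcal/mol in electronic energy above the separated molecules at ωB97M-V/def2-TZVP//B3LYP-D3(BJ)/def2-SVP in the gas phase. The blind forecast of 58.0 kcal/mol for the barrier in electronic energy above the separated molecules at ωB97M-V/def2-TZVP//B3LYP-D3(BJ)/def2-SVP in the gas phase lies 4.1 kcal/mol over the calculated value.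

Next comes the geometry of the saddle point, one bond at a time. Take the bond that breaks. The path opens with C7-H7 at 1.10 Å at the reactant end of the path, and the saddle point has C7-H7 at 1.35 Å at the transition state. The forecast of 1.45 Å for C7-H7 is 0.10 Å longer than the calculated value and counts as a hit.

The hydrogen's new partner is N2. The path closes with H7-N2 at 1.01 Å at the product end of the path, and the saddle point has H7-N2 at 1.34 Å at the transition state. The forecast of 1.35 Å for H7-N2 is 0.01 Å longer than the calculated value and counts as a hit.

That leaves the new carbon-carbon bond. The saddle point has C7-C8 at 1.97 Å, and the path closes with C7-C8 at 1.51 Å at the product end of the path.

Lengths alone leave the second part of your question open, and bond orders take it further. How far has each bond come? For this, the bond orders are of Wiberg's kind, in the IAO basis and the charges are IAO charges, at B3LYP-D3(BJ)/def2-SVP. The optimised structure has a C7-C8 bond order of 0.42 at the transition state, an H7-N2 bond order of 0.37 and a C7-H7 bond order of 0.38. Put the two forming bonds side by side: the bond order of C7-C8 at the transition state, 0.42, and that of H7-N2, 0.37, are about the same. N2-C8 is drawn double on one side of the arrow and single on the other. The saddle point gives that bond an N2-C8 bond order of 1.49 at the transition state.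

Bond orders can also be read as progress. C7-C8 stands at 43% of its change in bond order, and H7-N2 stands at 42% of its change in bond order. C7-C8 and H7-N2 are about equally far along at the transition state. For the bond that breaks, C7-H7 stands at 60% of its change in bond order at the transition state. Over all three, the three forming and breaking bonds have made 48% of their change in bond order on average. As for the course of the reaction, the path runs in one stage. As to the look of the transition state, the blind forecast that the transition state would be central holds: the saddle point is central.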